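Which bonds must be made and broken in the step `[N-:1]=[N+:5]=[O:3].COC(=O)[C:6]#[C:8]C(F)(F)F>>COC(=O)[c:6]1[n:1][n:5][o:3][c:8]1C(F)(F)F`, and how does the calculation treat its two sides?

The step drawn here, read from left to right, is a 1,3-dipolar cycloaddition of nitrous oxide to an alkyne.

Two bonds have to be made: O3-C8 joins the oxygen end of nitrous oxide to the alkyne carbon that bears the trifluoromethyl group, and N1-C6 joins the terminal nitrogen to the alkyne carbon that bears the methyl ester group. No atom leaves its partner anywhere in the drawing, so no bond is broken outright; what disappears is multiple bonding. On the left stand two molecules. Nitrous oxide is a chain of three atoms with N5 in the middle, N1 at one end and O3 at the other; N5 bears a formal positive charge, N1 bears a formal negative charge, and N5-N1 and O3-N5 are both drawn double. The alkyne has C8-C6 drawn triple. On the right stands one neutral molecule, an oxadiazole whose five-membered ring is made of O3, N5, N1, C6 and C8. The formal charges are gone, and C8-C6, N5-N1 and O3-N5 are now drawn as ring bonds.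

Electronic energies in the gas phase are used throughout; one set of geometries, optimised at B3LYP-D3(BJ)/def2-SVP, serves both levels; each reaction energy is taken between the separate, relaxed molecules of the two sides. From B3LYP/def2-SVP to B3LYP-D3(BJ)/def2-SVP this step's reaction energy goes from -40.2 kcal/mol to -45.1 kcal/mol: a shift of -4.9 kcal/mol. Within the class, over 56 counted steps, the same change of level shifts the reaction energy by -5.3 kcal/mol in the median, by -6.6 kcal/mol to -4.1 kcal/mol in eight of ten; among those counted, this step lies inside that span. For a further step in this class, the class's rule gives its reaction energy at B3LYP-D3(BJ)/def2-SVP as the one at B3LYP/def2-SVP less 5.3 kcal/mol; the margin is 1.3 kcal/mol, that span's farthest reach from its median; that margin is on the change of level alone. On this step: -40.2 kcal/mol less 5.3 kcal/mol gives -45.5 kcal/mol; at B3LYP-D3(BJ)/def2-SVP the calculation gives -45.1 kcal/mol, a gap of 0.4 kcal/mol, inside the margin.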